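The diene `[CH2:3]=[CH:5]/[CH:6]=[CH:4]/Br` carries a bromine atom on one terminus, C4, and has a methylene end at the other, C3. Its inner carbons are C5 and C6. The dienophile `[CH2:1]=[C:9](C)C(C)=O` has a methylene end, C1, and a carbon, C9, that bears a methyl group and an acetyl group.

Which carbon joins which? Two bonds must form between the partners, and two pairings are open. In the meta pairing C3-C9 and C4-C1 form, as in `Br/[CH:4]=[CH:6]/[CH:5]=[CH2:3].CC(=O)[C:9](C)=[CH2:1]>>CC(=O)[C@:9]1(C)[CH2:3][CH:5]=[CH:6][C@@H:4](Br)[CH2:1]1`. In the ortho pairing C3-C1 and C4-C9 form, as in `Br/[CH:4]=[CH:6]/[CH:5]=[CH2:3].CC(=O)[C:9](C)=[CH2:1]>>CC(=O)[C@@:9]1(C)[C@H:4](Br)[CH:6]=[CH:5][CH2:3][CH2:1]1`. Either way C5-C6 rises to a double bond, while C3-C5, C6-C4 and C9-C1 drop to single bonds. Each pairing comes in an endo and an exo form, which makes four paths, all with the diene s-cis and the reacting atoms in a ring of six atoms at the transition state.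

Which of the four should have the lowest barrier? From the structures one would expect the bromine on C4 to act as a weak donor through its lone pair, and that should concentrate the reactive character of the diene at C3. The forecaster reasoned that the acetyl group would make C1 the most electrophilic point of the dienophile. The forecaster expected that the natural pairing would therefore join C3 to C1 and C4 to C9. It reasoned that both ortho paths would lie below both meta paths, because the meta paths would give up this electronic match. The forecaster judged that tucking the acetyl group near the bromine-bearing end would cost more than any attraction, so exo should lie below endo in the ortho pair. The forecaster thought that the unsubstituted C3 end would be an easier partner for C9, and that endo would edge below exo in the meta pair.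

Energies are given in electronic energy at ωB97M-V/def2-TZVP//B3LYP-D3(BJ)/def2-SVP in the gas phase, unless something else is named, and a barrier is counted from the separated molecules. On the four barriers, the blind forecast that the barriers would rise in the order the exo ortho path, the endo ortho path, the endo meta path and the exo meta path holds as far as the calculation tells them apart: in rising order of the barrier in electronic energy above the separated molecules at ωB97M-V/def2-TZVP//B3LYP-D3(BJ)/def2-SVP in the gas phase: the exo ortho path, 17.4 kcal/mol, and the endo ortho path, 17.6 kcal/mol, about the same; the exo meta path, 19.4 kcal/mol, and the endo meta path, 19.5 kcal/mol, about the same.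

What of the two ortho paths? The barrier in electronic energy above the separated molecules at ωB97M-V/def2-TZVP//B3LYP-D3(BJ)/def2-SVP in the gas phase of the exo ortho path and that of the endo ortho path lie 0.2 kcal/mol apart, which counts as about the same. The exo ortho path and the endo ortho path lie too close to name a winner.

And across the fork? The barrier in electronic energy above the separated molecules at ωB97M-V/def2-TZVP//B3LYP-D3(BJ)/def2-SVP in the gas phase of the exo ortho path lies 2.0 kcal/mol below that of the exo meta path. The same ortho path stands against the other meta path too: the barrier in electronic energy above the separated molecules at ωB97M-V/def2-TZVP//B3LYP-D3(BJ)/def2-SVP in the gas phase of the endo meta path lies 2.1 kcal/mol above that of the exo ortho path. The four barriers show a range of 2.1 kcal/mol between the lowest and the highest value of the barrier in electronic energy above the separated molecules at ωB97M-V/def2-TZVP//B3LYP-D3(BJ)/def2-SVP in the gas phase in the series.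

Next come the transition states themselves. By bond order is meant the Wiberg bond order in the IAO basis, at B3LYP-D3(BJ)/def2-SVP. The transition state is early in all four paths.

In the meta pairing the two new bonds are C3-C9 and C4-C1. The calculation has C4-C1 at the transition state of the exo meta path, 2.11 Å, is shorter than C3-C9, 2.44 Å, and on average the two forming bonds stand at 34% of their change in bond order at the transition state of the exo meta path. At the transition state of the exo meta path, C4-C1 is further along than C3-C9. The second meta path has its own pair of distances: C4-C1 at the transition state of the endo meta path, 2.10 Å, is shorter than C3-C9, 2.46 Å, and on average the two forming bonds stand at 35% of their change in bond order at the transition state of the endo meta path. C4-C1 is further along than C3-C9 at the transition state of the endo meta path.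

In the ortho pairing the two new bonds are C3-C1 and C4-C9. The optimised structures give C3-C1 at the transition state of the exo ortho path, 2.02 Å, is shorter than C4-C9, 2.63 Å, and on average the two forming bonds stand at 35% of their change in bond order at the transition state of the exo ortho path. C3-C1 is further along than C4-C9 at the transition state of the exo ortho path. The remaining ortho path comes to this: C4-C9 at the transition state of the endo ortho path, 2.69 Å, is longer than C3-C1, 2.00 Å, and on average the two forming bonds stand at 34% of their change in bond order at the transition state of the endo ortho path. At the transition state of the endo ortho path, C4-C9 is less advanced than C3-C1.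

One measure places all four paths in a single row: in rising order of the synchronicity at the transition state: the endo ortho path, 0.54; the exo ortho path, 0.62; the endo meta path, 0.75, and the exo meta path, 0.78, about the same.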